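Which groups sit on the reacting atoms, and which atoms are those? The reaction as drawn is `C[N-:2][N+:5]#[C:9]C(F)(F)F.CC(C)[C:4]#[CH:1]>>CC(C)[c:4]1[c:9](C(F)(F)F)[n:5][n:2](C)[cH:1]1`.

As drawn, from left to right, this step is a 1,3-dipolar cycloaddition of a nitrile imine to an alkyne.

What does the nitrile imine carry along its reacting chain? In `C[N-:2][N+:5]#[C:9]C(F)(F)F` that chain runs through C9, N5 and N2. C9 bears a trifluoromethyl group and is joined to N5 by a triple bond. N5 carries the formal positive charge and has no substituent of its own; a single bond links it to N2. N2 carries the formal negative charge and a methyl group. None of the three atoms bears a hydrogen.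

What does the alkyne carry at its two carbons? In `CC(C)[C:4]#[CH:1]` a triple bond joins C4 and C1. C4 bears an isopropyl group, and C1, the end of the molecule, bears one hydrogen.

Which bonds change? Two bonds form: C9-C4 and N2-C1. The first links the carbon with the trifluoromethyl group to the carbon with the isopropyl group. The second links the nitrogen with the methyl group to the carbon with the hydrogen. C9-N5 drops to a double bond, and so does C4-C1. No bond breaks.

What is new in the product? `CC(C)[c:4]1[cH:1][n:2](C)[n:5][c:9]1C(F)(F)F` is a neutral ring of five atoms with its two nitrogens side by side, and the formal charges of the nitrile imine are gone. The trifluoromethyl group on C9 and the isopropyl group on C4 stand on neighbouring ring atoms. C1 keeps its hydrogen, N2 keeps its methyl group, and N5 bears no substituent.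

Counted from the separated molecules; in this class two molecules meet at the saddle point; all at B3LYP-D3(BJ)/def2-SVP in the gas phase, the geometries and harmonic frequencies too. The energy that vibrations keep at absolute zero, the zero-point energy, differs between starting point and saddle point: that difference is added. This reaction's barrier: 3.5 kcal/mol in electronic energy, 4.3 kcal/mol with zero-point energy; the correction is +0.8 kcal/mol. 108 reactions of the class are counted: their median correction is +0.8 kcal/mol, and four of five run from +0.5 kcal/mol to +1.1 kcal/mol. Adding 0.8 kcal/mol to the electronic barrier of each of these reactions gave the one with zero-point energy to within 0.3 kcal/mol in at least four cases in five: the margin to keep. 3.5 kcal/mol plus 0.8 kcal/mol makes 4.3 kcal/mol; computed: 4.3 kcal/mol; the gap, 0.0 kcal/mol, lies inside the margin.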